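The forecaster could see the structures, the bonds that change, the level of theory, the medium and the question asked; it could see no number from the calculation. The step it faced is `Cl/[CH:6]=[CH:3]/[CH:4]=[CH:8]/CCC/[CH:1]=[CH:5]/Cl>>Cl[C@@H:6]1[CH:3]=[CH:4][C@@H:8]2CCC[C@H:1]2[C@@H:5]1Cl`. As drawn, from left to right, this step is an intramolecular Diels-Alder reaction.

Read from the left, the open chain begins with a chlorine on C6. C6 is double-bonded to C3, C3 is single-bonded to C4, and C4 is double-bonded to C8. These four carbons form the diene. From C8 a chain of three methylene groups runs to C1, and C1 is double-bonded to C5, which bears the second chlorine. Two bonds form, C6-C5 and C8-C1. As drawn, C3-C4 rises to a double bond, while C6-C3, C4-C8 and C5-C1 each drop to a single bond. The product therefore holds a six-membered ring fused to a five-membered ring, with one double bond in the six-membered ring and a chlorine on each of two adjacent ring carbons.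

The forecaster reasoned that a chlorine would be a weak, slightly withdrawing substituent, and it expected neither partner to be strongly activated. It argued that the electronic driving force should stay weak. The forecaster reasoned that the two chlorines would press against each other at C6-C5. It concluded that C6-C5 would stay the longer of the two new bonds at the transition state. It expected the shorter one to be C8-C1, with no chlorine at either end. The forecaster reasoned that bending the extended, conjugated reactant into a reactive shape would cost energy. It expected a barrier somewhat above that of a simple unsubstituted case. The forecaster judged that both new bonds would still be long at the saddle point. It concluded that the transition state would be central, roughly midway between reactant and product.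

The opening question is how high the step climbs. Unless something else is named, an energy here is an electronic energy at ωB97M-V/def2-TZVP on geometries from B3LYP-D3(BJ)/def2-SVP in the gas phase and a barrier is counted from the reactant at its lowest located minimum. Across the whole step the calculation gives a reaction energy that comes to -36.1 kcal/mol between the reactant and the product, each at its lowest located minimum, in electronic energy at ωB97M-V/def2-TZVP//B3LYP-D3(BJ)/def2-SVP in the gas phase. On the geometries optimised at B3LYP-D3(BJ)/def2-SVP, the saddle point's and those of the minima on both sides, the barrier in electronic energy above the reactant at its lowest located minimum in the gas phase comes to 25.6 kcal/mol at B3LYP-D3(BJ)/def2-SVP, 30.4 kcal/mol at M06-2X/def2-TZVP, 25.9 kcal/mol at PBE0-D3(BJ)/def2-TZVP, 31.1 kcal/mol at ωB97X-D/6-311+G(d,p) and 30.2 kcal/mol at ωB97M-V/def2-TZVP. The blind forecast of 29.0 kcal/mol for the barrier in electronic energy above the reactant at its lowest located minimum at ωB97M-V/def2-TZVP//B3LYP-D3(BJ)/def2-SVP in the gas phase turned out 1.2 kcal/mol too low, which counts as a hit.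

Next comes the geometry of the saddle point. The optimised structure has C6-C5 measuring 2.31 Å at the transition state. The forecast of 2.40 Å for C6-C5 turned out 0.09 Å too long, which counts as a hit. The second new bond appears in the same structure with C8-C1 measuring 2.16 Å. The forecast of 2.15 Å for C8-C1 turned out 0.01 Å too short, which counts as a hit. The closed ring system has C6-C5 measuring 1.55 Å at the product end of the path and C8-C1 measuring 1.54 Å. C8-C1 at the transition state, 2.16 Å, is shorter than C6-C5, 2.31 Å.

How far has the electronic structure moved at that point? Charges are IAO charges and bond orders are Wiberg bond orders in the IAO basis, at B3LYP-D3(BJ)/def2-SVP. The path runs in one stage. At the diene's chlorine-bearing end, the path shows -0.15 e on C6 at the reactant end of the path and then -0.14 e on C6 at the transition state. At the diene's other end, it shows -0.12 e on C8 at the reactant end of the path and then -0.09 e on C8 at the transition state. For the two new bonds, the bond order of C6-C5 at the transition state, 0.33, and that of C8-C1, 0.38, are about the same. Within the old diene framework the saddle point shows a C3-C4 bond order of 1.39 at the transition state, a C6-C3 bond order of 1.47 and a C4-C8 bond order of 1.45. The alkene unit shows a C5-C1 bond order of 1.48. Measured against the two ends of the path, C6-C5 stands at 34% of its change in bond order, and C8-C1 stands at 39% of its change in bond order. On average the two forming bonds stand at 36% of their change in bond order. The blind forecast that the transition state would be central does not hold: the transition state is early.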